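Which bonds have to be made and broken in `CC(C)(C)[CH2:2][C:5][N:4](C)C>>CC(C)(C)/[CH:2]=[CH:5]/[N:4](C)C`? H2-C5 forms, H2-C2 breaks, and C2-C5 rises to a double bond. One bond is made and one is broken, and both belong to the same hydrogen atom, H2.

The step drawn here, read from left to right, is a 1,2-shift of hydrogen in a singlet carbene.

What is the molecule on the left? Its carbene centre is C5. As drawn, C5 has two neighbours, C2 and the nitrogen N4, and it carries no hydrogen. N4 is the nitrogen of a dimethylamino group, so that group sits directly on the carbene centre.

What stands on the carbon that gives up the hydrogen? C2 is a methylene carbon. It has four neighbours: C5, H2, a second hydrogen and the central carbon of a tert-butyl group. The tert-butyl group therefore sits on the atom next to the carbene centre.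

What is the molecule on the right? It is an enamine. C2 and C5 are now joined by a double bond, and each end of that double bond carries one hydrogen. C5 holds N4 and the former H2, and C2 holds the tert-butyl group and its second hydrogen. The dimethylamino group and the tert-butyl group are drawn trans across the double bond.

What changes at each reacting atom, and what stays in place? H2 moves from C2 to C5, two atoms that are already bonded to each other. C5 goes from two neighbours to three, and C2 goes from four neighbours to three. The second hydrogen and the tert-butyl group stay on C2, and the dimethylamino group stays on C5. The heavy atoms keep their sequence from the nitrogen through C5 and C2 to the tert-butyl group, and both sides of the step hold the same atoms.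

Where between these two structures does the saddle point of this step lie, and where does that place it among the steps of its class?

Energies are electronic, at B3LYP-D3(BJ)/def2-SVP in the gas phase, counted from the minimum at the reactant end of the path; how far a bond has come means the share made of its change in Wiberg bond order between the path's two ends. This step's barrier is 29.9 kcal/mol and its reaction energy -33.2 kcal/mol. The saddle point in numbers: H2-C5 1.29 Å (bond order 0.50) and H2-C2 1.37 Å (bond order 0.41).

There the two forming and breaking bonds have come 54% of their way on the mean; in its class, 74 steps computed alike, the median is 48% and eight of ten lie between 38% and 52%: this step lies over the upper end of that span. Of these steps the half with a reaction energy of -53.6 kcal/mol or under has its saddle points at a median of 44%, the other half at 51%: in this class the bonds have come less far at the saddle points of the more downhill steps; this step is of the less downhill half. Three classes computed alike, in the order of their median reaction energies, each with that median and with the median of how far the bonds have come at its saddle points: this step's class, 74 steps: -53.6 kcal/mol, 48%; a [2+2] cycloaddition of a ketene with a carbonyl compound to a beta-lactone, 371 steps: -30.4 kcal/mol, 34%; a [1,5]-sigmatropic hydrogen shift, 528 steps: -3.2 kcal/mol, 49%. Eight of ten or more of the steps of this step's class keep within 10 points of its median; allow for as much on a next step of the class; less far the more downhill that next step is.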